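What does this step do to the ring ketone, bond by bond?

Start with the drawing, `C[C@@H:8]1[CH:7]=[C:5](Cl)[CH2:2][C:4]1=[O:6]>>C/[CH:8]=[CH:7]/[C:5](Cl)=[CH2:2].[C-:4]#[O+:6]`: a methyl group sits on C8, a chlorine atom on C5, and the carbonyl oxygen O6 on C4. The step drawn here, read from left to right, is a cheletropic loss of carbon monoxide from a cyclic ketone to a diene.

The reactant is one molecule, a ketone with a ring of five carbon atoms. Its carbonyl carbon C4 is bonded to the methylene carbon C2 and to C8, and C8 is a stereocentre. The ring double bond joins C7 and C5. The product side holds two molecules: an open-chain diene that carries the chlorine atom, and carbon monoxide, made up of C4 and O6. Two bonds break, C8-C4 and C2-C4, and no two atoms that were apart become bonded. C8-C7 rises to a double bond, drawn trans, and C8 is a stereocentre no longer. C5-C2 rises to a double bond, which leaves a methylene end at C2. C7-C5 drops to a single bond. C4-O6 rises to a triple bond, drawn with a formal negative charge on C4 and a formal positive charge on O6.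

Geometries, harmonic frequencies and energies are all computed at B3LYP-D3(BJ)/def2-SVP in the gas phase; in this class one molecule becomes two; both reaction energies are taken between the separate, relaxed molecules of the two sides, the reactant side's energy being taken off the product side's; free energies are for ideal gases at 298.15 K, each species at 1 atm. The correction of this step is -15.1 kcal/mol: its reaction energy is 26.3 kcal/mol in electronic energy and 11.2 kcal/mol in free energy. By itself the entropy term is -12.3 kcal/mol: each of the two products has translation and rotation of its own, where the one reactant had a single share; the remaining -2.8 kcal/mol of the correction comes from zero-point energy and thermal enthalpy. For the 8,144 computed steps of whatever class in which one molecule becomes two, the largest with 24 non-hydrogen atoms, the median correction is -15.1 kcal/mol, four in five from -17.1 kcal/mol to -13.3 kcal/mol; so a step of no known class is estimated by its electronic reaction energy less 15.1 kcal/mol, with 2.0 kcal/mol as the margin. The margin is too narrow for some kinds of splitting, though, which take off about 18 kcal/mol. Within the class, over 454 counted steps, the correction has its median at -14.8 kcal/mol; -15.3 kcal/mol to -14.1 kcal/mol holds four of five; this step lies inside that range. The reaction energy in free energy of a further step of this class is estimated by its electronic reaction energy less 14.8 kcal/mol, the margin being 0.7 kcal/mol (how far that range reaches from its median); the two margins come from how far the corrections scatter; the error of the level itself is in neither. On this step the rule by the count of molecules gives 11.2 kcal/mol, which is the computed value to the tenth. The class's rule, worked likewise: 26.3 kcal/mol less 14.8 kcal/mol gives 11.5 kcal/mol, 0.3 kcal/mol from the computed 11.2 kcal/mol, inside the class's margin of 0.7 kcal/mol; of the two the rule by the count of molecules lands nearer.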